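`O=[C:9]1[C@H:2]2[C@@H](c3ccc(C(F)(F)F)cc3)C[C@H:6]([CH:3]=[CH:4]2)[O:1]1>>O=[C:9]=[O:1].FC(F)(F)c1ccc([C@H]2C[CH:6]=[CH:3][CH:4]=[CH:2]2)cc1`

`O=[C:9]1[C@@H:2]2[C@H](F)C[C@@H:6]([CH:3]=[CH:4]2)[O:1]1>>O=[C:9]=[O:1].F[C@@H]1C[CH:6]=[CH:3][CH:4]=[CH:2]1`

The two reactions shown share their class: either one, taken from left to right as drawn, is a retro-Diels-Alder loss of carbon dioxide from the bicyclic adduct of a 2-pyrone and an alkene.

The 4-(trifluoromethyl)phenyl member and the fluoro member share one bridged skeleton and one set of reacting atoms. In each, the left-hand side is a single bicyclic molecule, and the right-hand side is two molecules: carbon dioxide and a six-membered carbon ring with two double bonds. On the left-hand side, C2 and C6 are the bridgeheads, joined by three two-atom bridges: C9 with O1, C4 with C3, and a pair of saturated carbons, one bearing the changed group and the other a methylene carbon. C9 also carries the carbonyl oxygen. Two bonds are gone on the right-hand side: C2-C9 and C6-O1. C9 and O1 now stand in carbon dioxide, where O1-C9 rises to a double bond. In the carbon ring, C2-C4 rises to a double bond, C3-C6 rises to a double bond, and C4-C3 drops to a single bond. The changed group is the substituent on the saturated ring carbon: a 4-(trifluoromethyl)phenyl group in the 4-(trifluoromethyl)phenyl member, a fluorine atom in the fluoro member. That carbon is bonded to C2 on both sides, and the group therefore stands next to an atom whose bonds change. C6 lies further off, across the methylene carbon, on both sides.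

Either member's reaction energy is a difference between the separate, relaxed molecules of the two sides: right-hand side less left-hand side; the reaction energies compared are electronic ones, from the single level B3LYP-D3(BJ)/def2-SVP; in the solvent model no structure is relaxed again: reactants and products stand as optimised in the gas phase; reaction energies are ranked with their signs, the more negative being the lower, and not ranked at 1.0 kcal/mol or less apart. In the gas phase the reaction energy of the 4-(trifluoromethyl)phenyl member is -3.5 kcal/mol and that of the fluoro member -4.1 kcal/mol; with a difference of 0.6 kcal/mol no lower member is named. The 4-(trifluoromethyl)phenyl member has a reaction energy of 0.4 kcal/mol in a conductor-like polarizable continuum model of acetonitrile, the fluoro member one of -0.7 kcal/mol: the fluoro member is lower in reaction energy by 1.1 kcal/mol. The difference, the fluoro member's reaction energy less the 4-(trifluoromethyl)phenyl member's, is what a formal exchange would cost or give: the fluoro member's reaction forwards together with the 4-(trifluoromethyl)phenyl member's backwards. The 4-(trifluoromethyl)phenyl member's reaction energy shifts by +3.9 kcal/mol between the gas phase and the conductor-like model of acetonitrile; the fluoro member's shifts by +3.4 kcal/mol; with its sign, the difference is -0.6 kcal/mol before and -1.1 kcal/mol after the change, 0.5 kcal/mol apart. From 109 reactions of this class 107 pairs were formed and counted: by size, reaction energies shift by 3.6 kcal/mol in the median and differences change by 0.5 kcal/mol; eight in ten differences change by no more than 0.9 kcal/mol; a lower member is named in the gas phase in 50 pairs; in the conductor-like model of acetonitrile that member stays lower in 41, gives way in none, and the call is too close in 9; the pairs counted for the class include this pair. If a pair is a new one of this class, estimate the difference in the conductor-like model of acetonitrile by the one in the gas phase; eight times out of ten the two lie within 0.9 kcal/mol; the lower member stays the lower in 41 of 50 pairs that can be ranked; single reaction energies are shifted at least twice as much, 3.6 kcal/mol against 0.5 kcal/mol in the median; what is measured is the change of medium, not the error of the continuum model. This pair's own difference changes by 0.5 kcal/mol between the two settings, within the rule's 0.9 kcal/mol; no ranking can be given in the gas phase; in the conductor-like model of acetonitrile the fluoro member is the lower.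

How often such an estimate holds was counted on some computed cases of the class; for further cases it may hold less often.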